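Two bonds have to be made in `C[C:3](C#N)=[N+:9]=[N-:6].C[C:7](C)=[N:1]C1CC1>>C[C@:3]1(C#N)[N:9]=[N:6][N:1](C2CC2)[C:7]1(C)C`: C3-C7 forms and N6-N1 forms. C3-N9 drops to a single bond and C7-N1 drops to a single bond. Let us read the drawing on the board. C3 carries a methyl group and the cyano group, and it is bonded to N9, which in turn is bonded to the terminal N6. C7 carries two methyl groups, and N1 carries the cyclopropyl group. As drawn, N9 bears a formal positive charge and N6 a formal negative charge, and the product shows neither. In the product C3 is joined to C7 and N6 to N1, so a five-membered ring closes through C3, N9, N6, N1 and C7.

The step drawn here, read from left to right, is a 1,3-dipolar cycloaddition of a diazo compound to an imine.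

The saddle point and the minima on both sides were optimised at B3LYP-D3(BJ)/def2-SVP, and every other level we write up is a single point on those structures. At the saddle point the reacting atoms form a ring of five atoms. How high does that saddle point lie above the separated molecules? How far apart do the numbers stand from one level to another? And what do the same levels say about the energy between the two sides?

Here the level is B3LYP-D3(BJ)/def2-SVP in the gas phase, energies are told in electronic energy and a barrier is measured from the separated molecules, save where something else is named. We begin where the structures were optimised, with a 20.2 kcal/mol barrier in electronic energy above the separated molecules at B3LYP-D3(BJ)/def2-SVP in the gas phase. Our next single point yields a 31.8 kcal/mol barrier in electronic energy above the separated molecules at B3LYP/def2-SVP//B3LYP-D3(BJ)/def2-SVP in the gas phase. Beside it we write a 20.9 kcal/mol barrier in electronic energy above the separated molecules at M06-2X/6-31G(d)//B3LYP-D3(BJ)/def2-SVP in the gas phase. Then the board takes a 25.2 kcal/mol barrier in electronic energy above the separated molecules at M06-2X/def2-TZVP//B3LYP-D3(BJ)/def2-SVP in the gas phase. The closing entry in this column is a 26.0 kcal/mol barrier in electronic energy above the separated molecules at ωB97X-D/def2-TZVP//B3LYP-D3(BJ)/def2-SVP in the gas phase.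

Now we open a second column, for the two ends of the step. Again we begin where the structures were optimised, with a reaction energy that comes to -19.7 kcal/mol in electronic energy between the separate, relaxed molecules of the two sides at B3LYP-D3(BJ)/def2-SVP in the gas phase. Under it we write a reaction energy that comes to -8.5 kcal/mol in electronic energy between the separate, relaxed molecules of the two sides at B3LYP/def2-SVP//B3LYP-D3(BJ)/def2-SVP in the gas phase. The next line carries a reaction energy that comes to -26.8 kcal/mol in electronic energy between the separate, relaxed molecules of the two sides at M06-2X/6-31G(d)//B3LYP-D3(BJ)/def2-SVP in the gas phase. Then comes a reaction energy that comes to -20.9 kcal/mol in electronic energy between the separate, relaxed molecules of the two sides at M06-2X/def2-TZVP//B3LYP-D3(BJ)/def2-SVP in the gas phase. The column closes with a reaction energy that comes to -21.9 kcal/mol in electronic energy between the separate, relaxed molecules of the two sides at ωB97X-D/def2-TZVP//B3LYP-D3(BJ)/def2-SVP in the gas phase.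

Let us go back to the barriers and set each one against the value we began with. Going from B3LYP-D3(BJ)/def2-SVP to B3LYP/def2-SVP//B3LYP-D3(BJ)/def2-SVP, in electronic energy in the gas phase, raises the barrier, counted from the separated molecules, by 11.6 kcal/mol. Next, going from B3LYP-D3(BJ)/def2-SVP to M06-2X/6-31G(d)//B3LYP-D3(BJ)/def2-SVP, in electronic energy in the gas phase, moves the barrier, counted from the separated molecules, by 0.7 kcal/mol: the two values count as about the same. Then, going from B3LYP-D3(BJ)/def2-SVP to M06-2X/def2-TZVP//B3LYP-D3(BJ)/def2-SVP, in electronic energy in the gas phase, raises the barrier, counted from the separated molecules, by 5.0 kcal/mol. Finally, going from B3LYP-D3(BJ)/def2-SVP to ωB97X-D/def2-TZVP//B3LYP-D3(BJ)/def2-SVP, in electronic energy in the gas phase, raises the barrier, counted from the separated molecules, by 5.8 kcal/mol.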